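`[H]/N=[C:2](\[C:7](C)=[N:8]\[H])[CH:5](N)[CH3:4]`

I start with the ring. At the saddle point the reacting atoms form a ring of six atoms: N8, H4, C4, C5, C2, C7, and back to N8. I read it off `[H]/N=[C:2](\[C:7](C)=[N:8]\[H])[CH:5](N)[CH3:4]`. C2 is an imine carbon. It carries C7, the second imine carbon, and it carries C5. C5 holds an amino group and the methyl carbon C4. H4 is a hydrogen on C4. N8 is the imine nitrogen on C7.

Now I walk round the ring. N8-H4 forms. C4-H4 breaks. C5-C2 breaks, so the molecule falls into two fragments. C5-C4 rises to a double bond, and that fragment is `[CH2:4]=[CH:5]N`. C2-C7 rises to a double bond. C7-N8 drops to a single bond. N8 ends as an amino nitrogen bearing the former H4, and the second fragment is `CC(N)=C=N`. One bond forms, two bonds break, three change their order. That is the step.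

The saddle point and the minima on both sides of it were optimised at B3LYP-D3(BJ)/def2-SVP. Every other level is a single point on those geometries. Before any energy I fix my convention: unless something else is named, an energy here is an electronic energy at B3LYP-D3(BJ)/def2-SVP in the gas phase, and a barrier is counted from the minimum at the reactant end of the path.

What is open? How high is the barrier for this fragmentation? How does the number differ once I name another level? What does the dispersion term do to it?

I take the dispersion term ahead of the rest. At B3LYP-D3(BJ)/def2-SVP, in electronic energy, the D3(BJ) dispersion term moves the barrier, counted from the minimum at the reactant end of the path, by 0.5 kcal/mol, which counts as about the same.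

Next I change the level itself. In the calculation, going from B3LYP-D3(BJ)/def2-SVP to M06-2X/def2-TZVP//B3LYP-D3(BJ)/def2-SVP, in electronic energy in the gas phase, raises the barrier, counted from the minimum at the reactant end of the path, by 5.6 kcal/mol. One level remains, and there going from B3LYP-D3(BJ)/def2-SVP to ωB97M-V/def2-TZVP//B3LYP-D3(BJ)/def2-SVP, in electronic energy in the gas phase, raises the barrier, counted from the minimum at the reactant end of the path, by 7.9 kcal/mol.

Now the barriers themselves, in the same order of levels. For this saddle point, the barrier in electronic energy above the minimum at the reactant end of the path in the gas phase, always with the saddle point and the minima on both sides as optimised at B3LYP-D3(BJ)/def2-SVP, comes to 59.5 kcal/mol at B3LYP-D3(BJ)/def2-SVP, 60.0 kcal/mol at B3LYP/def2-SVP, 65.1 kcal/mol at M06-2X/def2-TZVP and 67.4 kcal/mol at ωB97M-V/def2-TZVP.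

What does the fragmentation cost between the two minima? I begin at the geometry's own level, where the computed path has a reaction energy in electronic energy between the minima at the two ends of the path at B3LYP-D3(BJ)/def2-SVP in the gas phase that comes to 30.0 kcal/mol. With the dispersion term left out I find a reaction energy in electronic energy between the minima at the two ends of the path at B3LYP/def2-SVP//B3LYP-D3(BJ)/def2-SVP in the gas phase that comes to 27.6 kcal/mol. The next single points yield a reaction energy in electronic energy between the minima at the two ends of the path at M06-2X/def2-TZVP//B3LYP-D3(BJ)/def2-SVP in the gas phase that comes to 31.1 kcal/mol. The remaining level has a reaction energy in electronic energy between the minima at the two ends of the path at ωB97M-V/def2-TZVP//B3LYP-D3(BJ)/def2-SVP in the gas phase that comes to 33.1 kcal/mol.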